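Notes to self on this cycloaddition, so I can rebuild it from the drawing later.

The reaction as drawn is `COC(=O)C[N+:7](=[CH2:2])[O-:4].CC/[CH:8]=[CH:1]/C=O>>CC[C@H:8]1[CH2:2][N:7](CC(=O)OC)[O:4][C@@H:1]1C=O`.

Groups, then. In `COC(=O)C[N+:7](=[CH2:2])[O-:4]` the reacting unit is a carbon-nitrogen double bond with an oxygen on the nitrogen. C2 is an unsubstituted methylene end. N7 carries a formal plus charge and a side chain, a methylene bearing a methyl ester. O4 carries a formal minus charge. So this partner is a nitrone, and its ester group stands one carbon away from N7, off the reacting atoms themselves. In `CC/[CH:8]=[CH:1]/C=O` the reacting unit is the carbon-carbon double bond, drawn trans. C8 carries an ethyl group. C1 carries the aldehyde group, so the carbonyl is joined directly to the alkene.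

Now the ends. The nitrone offers C2 and O4, with N7 between them. The alkene offers C8 and C1. Joining end to end closes a ring, and there are two ways of pairing the ends. The product as drawn, `CC[C@H:8]1[CH2:2][N:7](CC(=O)OC)[O:4][C@@H:1]1C=O`, pairs C2 with C8 and O4 with C1. Two bonds form, C2-C8 and O4-C1. C2-N7 drops to a single bond, and C8-C1 drops to a single bond.

Walking round the product gives O4, N7, C2, C8, C1 and back to O4: a five-membered ring, an isoxazolidine. O4 and N7 stay joined, so the ring oxygen sits next to the ring nitrogen. The ethyl group ends up on C8, and the aldehyde group on C1, right beside the ring oxygen. The formal charges of the nitrone are gone, and C8 and C1 are drawn as stereocentres.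

At the saddle point the reacting atoms form a ring of five atoms, and the shape is endo, with the aldehyde carbonyl s-cis to the reacting C8-C1 double bond.

Energies are electronic, at B3LYP-D3(BJ)/def2-SVP; the barrier is counted from the complex of the two partners; each number in a solvent rests on single points at the gas-phase geometries and is set against the gas phase; 0.5 kcal/mol or less counts as about the same. For this endo transition state, with the aldehyde carbonyl s-cis, the calculation finds a barrier of 9.3 kcal/mol in the gas phase. With the conductor-like model, acetonitrile raises the barrier by 0.9 kcal/mol; toluene raises it by 0.5 kcal/mol: the second counts as about the same as in the gas phase. The aldehyde group on C1 and the ester group on the side chain of N7 come through the step intact. With SMD, acetonitrile raises the barrier by 0.6 kcal/mol; toluene raises it by 0.4 kcal/mol: the second counts as about the same as in the gas phase. Which of the two continuum models is used, the conductor-like one or SMD, moves the barrier by no more than 0.5 kcal/mol for either solvent. Charges are IAO charges. The labelled atoms are C2, N7 and O4 of the nitrone and C8 and C1 of the alkene: C2-C8 and O4-C1 form, and C2-N7 and C8-C1 each drop to a single bond. At the transition state the labelled atoms bear 0.24 e less charge, signs aside, than at the reactant end of the path. Of every 100 steps computed alike whose labelled atoms bear over 0.10 e less charge, signs aside, at the transition state, acetonitrile in the conductor-like model lowers the barrier in 31, leaves it about the same in 36 and raises it in 33: this step is one of the 33 with the higher barrier; in SMD acetonitrile raises this step's barrier.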